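What does the dimethylsilyl group do in this molecule, and how high is the barrier of that step?

Start from the drawing, `C[SiH:2](C)[O:9]/[CH:5]=[CH:8]\[CH:3]=[N:1]\c1ccccc1>>C[SiH:2](C)[N:1](c1ccccc1)/[CH:3]=[CH:8]\[CH:5]=[O:9]`, and look at what sits on the reacting atoms. Si2 carries two methyl groups and one hydrogen, and its fourth bond goes to O9. O9 is also bonded to C5, a carbon bearing one hydrogen. At the other end of the molecule stands N1, which carries a phenyl group and is doubly bonded to C3. C8 lies in the middle of the carbon chain, bonded to C5 and C3, and it bears one hydrogen, as C3 does.

The step drawn here, read from left to right, is a 1,5-shift of a silyl group from oxygen to nitrogen.

Take the left-hand molecule as a whole. It is an open chain of five atoms from O9 to N1, with the silyl group on the oxygen end and the phenyl group on the nitrogen end. The chain holds two double bonds, C5-C8 and N1-C3, and the single bond C3-C8 joins them. Neither side of the reaction carries a formal charge.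

Silicon exchanges one partner for another: N1-Si2 forms and O9-Si2 breaks. Within the chain, single and double bonds exchange places: N1-C3 drops to a single bond, C3-C8 rises to a double bond, C8-C5 drops to a single bond, and C5-O9 rises to a double bond. Si2 keeps its two methyl groups and its hydrogen, and the phenyl group stays on N1.

The product is again an open chain, now with a carbonyl group at one end, and at the other a nitrogen, N1, that bears three groups: the silyl group, the phenyl group and the chain.

B3LYP-D3(BJ)/def2-SVP, gas phase, for energies, geometries and harmonic frequencies alike; in this class one molecule passes through the saddle point, and both barriers count from the reactant at its lowest located minimum. The energy that vibrations keep at absolute zero, the zero-point energy, differs between starting point and saddle point: that difference is added. This reaction's barrier: 7.0 kcal/mol in electronic energy, 7.4 kcal/mol with zero-point energy; the correction is +0.4 kcal/mol. In the 46 reactions counted for this class the median correction is +0.5 kcal/mol, four in five from +0.3 kcal/mol to +0.9 kcal/mol. What to try on a further reaction of the class: add 0.5 kcal/mol, allow a margin of 0.4 kcal/mol; at least four cases in five stayed inside that. Here: 7.5 kcal/mol by the sum, 7.4 kcal/mol by the calculation: 0.1 kcal/mol apart, inside the margin.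

How often such an estimate holds was counted on some computed cases of the class; for further cases it may hold less often.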